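In `c1coc([C:1]2=[CH:5][C@@H:3]3O[C@H:4]2[CH:8]=[CH:6]3)c1>>o1[cH:4][cH:8][cH:6][cH:3]1.c1coc([C:1]#[CH:5])c1`, a furan ring, joined through the carbon next to its oxygen, sits directly on C1, one of the reacting atoms, and C5, the partner of C1 in a double bond, carries a hydrogen. The step drawn here, read from left to right, is a retro-Diels-Alder loss of an alkyne from a 7-oxanorbornadiene to a furan.

The reactant is a bicycle with C3 and C4 as its bridgeheads. Each of these two carbons bears one hydrogen, and a single oxygen bridge joins them. Two carbon bridges complete the skeleton: one runs from C4 through C1 and C5 to C3, the other from C4 through C8 and C6 to C3. The six carbons make up a six-membered ring, and each carbon bridge closes a five-membered ring with the oxygen. The bridge through C8 and C6 carries one hydrogen on each carbon and no substituent. C1 is the one carbon of the bicycle without a hydrogen, so the two bridgeheads have different neighbours: C4 is bonded to the substituted C1, and C3 to C5, which bears hydrogen.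

Two bonds break, C4-C1 and C3-C5, and these are the two single bonds that tie the substituted bridge to the bridgeheads. No bond forms between atoms that were apart in the reactant. C5-C1 rises to a triple bond in the alkyne, where C1 keeps the furan ring and C5 its hydrogen. In the five-membered ring of the oxygen, C3, C4, C6 and C8, C4-C8 and C6-C3 rise to double bonds and C8-C6 drops to a single bond. This ring is the new furan, with one hydrogen on each of its four carbons. The substituent furan ring takes no part in any of these bond changes.

Counted from the reactant at its lowest located minimum; in this class one molecule passes through the saddle point; all at B3LYP-D3(BJ)/def2-SVP in the gas phase, the geometries and harmonic frequencies too. Vibrations keep half a quantum each even at absolute zero: the zero-point energy; its change on the way to the saddle point goes into the barrier. 35.4 kcal/mol in electronic energy, 32.8 kcal/mol with zero-point energy: a correction of -2.6 kcal/mol. Over 196 counted reactions of the class: a median of -2.9 kcal/mol, -3.4 kcal/mol to -2.3 kcal/mol for four in five. What to try on a further reaction of the class: take off 2.9 kcal/mol, allow a margin of 0.6 kcal/mol; at least four cases in five stayed inside that. Here: 35.4 kcal/mol less 2.9 kcal/mol leaves 32.5 kcal/mol, against 32.8 kcal/mol computed: 0.3 kcal/mol apart, inside the margin.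

How often such an estimate holds was counted on some computed cases of the class; for further cases it may hold less often.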